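The problem as it is set: the reactant `[H]/N=C(C=O)\N=C(\C)CC` gives ethylene and a five-membered ring in the step `[H]/N=C(\N=[C:6](\C)[CH2:8][CH3:7])[CH:4]=[O:9]>>[CH2:7]=[CH2:8].[H]/N=C1\N=[C:6](C)[O:9][CH2:4]1`. How high is the barrier, and where between the two sides does the transition state stand? On the convention of the answer: what follows is electronic energy at B3LYP-D3/TZVP in the gas phase wherever nothing else is named, with each barrier counted from the reactant as the data set optimised it on its own. The energies are the RGD1 data set's own, at B3LYP-D3/TZVP; the set assigned the saddle point to this reaction with a trained classifier and reports no path followed from it at a DFT level; bond orders and charges are ours, at B3LYP-D3(BJ)/def2-SVP on the data set's geometries.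

The solution begins with the drawn structures. In the reactant, C6 carries a methyl group and an ethyl group made of C8 and C7, and H7 is one of the hydrogens on C7. The aldehyde group consists of C4 and O9. In the products, the former H7 is bonded to C4, and O9 is bonded to C6, so a ring of five atoms has closed. Set side by side, the drawings give the changes: C4-H7 forms, C6-O9 forms, C7-H7 breaks, and C8-C6 breaks. C8-C7 rises to a double bond in ethylene, and C4-O9 drops to a single bond in the ring. The reacting atoms H7, C7, C8, C6, O9 and C4 form a ring of six atoms at the saddle point.

What remains to be decided is how evenly these changes are shared, and what they cost. The forecaster pictured an essentially even shift of six electrons around the closed array. It reasoned that the hydrogen should then sit about equally between its two carbons, with its old bond clearly stretched. The forecaster expected the new carbon-oxygen contact to be long still at that point. On the energy, the forecaster argued that an alkyl carbon-carbon bond and a methyl carbon-hydrogen bond would both have to stretch with no anionic or radical help, so it expected the cost usual for thermal fragmentations of this kind.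

The geometry comes next. For the forming and breaking bonds the calculation gives 1.66 Å for C4-H7 and 1.43 Å for C6-O9 and 1.20 Å for C7-H7 and 2.20 Å for C8-C6 at the transition state. The hydrogen thus sits nearer to C7 than to C4, less equally between them than the forecaster expected. On the ring-closing bond: the forecast of 1.95 Å for C6-O9 is 0.52 Å longer than the calculated value. On the bond that gives up the hydrogen: the forecast of 1.35 Å for C7-H7 is 0.15 Å longer than the calculated value and counts as a hit.

How far each bond has changed needs a definition: the bond orders are of Wiberg's kind, in the IAO basis and the charges are IAO charges, at B3LYP-D3(BJ)/def2-SVP on the data set's geometries. On the two heavy-atom bonds: C6-O9 stands at 83% of its change in bond order at the transition state, and C8-C6 stands at 66% of its change in bond order. On the two bonds to hydrogen: C4-H7 stands at 24% of its change in bond order, and C7-H7 stands at 28% of its change in bond order. The calculation adds a synchronicity of 0.68 at the transition state. The shift is thus less even than the forecaster pictured, with the heavy-atom bonds ahead of the bonds to hydrogen. For the position of the saddle point, on average the four forming and breaking bonds stand at 50% of their change in bond order at the transition state, and the transition state is central.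

The charges describe the carbon at which one bond is exchanged for another: the calculation finds C6 with a charge of 0.32 e at the transition state and O9 with a charge of -0.25 e.

Now the energies. The calculation gives a 61.9 kcal/mol barrier in electronic energy at B3LYP-D3/TZVP in the gas phase (above the reactant as the data set optimised it on its own). On that height: the blind forecast of 50.0 kcal/mol for the barrier in electronic energy at B3LYP-D3/TZVP in the gas phase (above the reactant as the data set optimised it on its own) lies 11.9 kcal/mol under the calculated value. Between the two sides the calculation gives an 11.2 kcal/mol reaction energy in electronic energy at B3LYP-D3/TZVP in the gas phase (between the molecules of the two sides, each as the data set optimised it on its own). For the back reaction of ethylene with the ring it gives a reverse barrier of 50.7 kcal/mol in electronic energy at B3LYP-D3/TZVP in the gas phase (above the separate products, each as the data set optimised it on its own).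

Answer: a barrier of 61.9 kcal/mol in electronic energy at B3LYP-D3/TZVP in the gas phase (above the reactant as the data set optimised it on its own); a central transition state.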